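Student: How does the nitrogen in `[CH2:3]=[C:9]=[CH:1]C(=C)[N:2](C)O` close onto the allene, and how high is the climb?

Let us begin with what the drawing shows. N2 carries a methyl group and a hydroxyl group, and it sits on a carbon that also bears a doubly bonded methylene group. That same carbon is joined to C1, and C1 is joined to C9, the middle carbon of the allene, whose outer end is the methylene carbon C3. When N2-C9 forms, a ring of four atoms closes: N2, C9, C1 and the carbon that links N2 to C1. The product `C=C1[CH-:1][C:9](=[CH2:3])[N+:2]1(C)O` is drawn with a positive formal charge on N2, now bearing four substituents, and a negative formal charge on C1. The whole step, with labels, is `C=C([CH:1]=[C:9]=[CH2:3])[N:2](C)O>>C=C1[CH-:1][C:9](=[CH2:3])[N+:2]1(C)O`. No bond is broken in the drawing.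

What would one expect from the structures alone? The forecaster reasoned that the hydroxyl group should weaken the nitrogen as a nucleophile. It reasoned that the small ring would force a pinched angle of attack, and that the gas phase would give the separated charges no support. The product should therefore lie high above the reactant, so the forecaster expected a costly climb. The forecaster argued that such a product should pull the transition state toward itself, so it expected a late one. The forecaster thought that a single new bond would leave no room for a hidden intermediate, so the path should run in one stage.

Now we walk along the path. Two conventions come before any number: energies are given in electronic energy at B3LYP-D3(BJ)/def2-SVP in the gas phase, unless something else is named, and a barrier is counted from the minimum at the reactant end of the path, and bond orders are Wiberg bond orders in the IAO basis.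

Look at the distance between the nitrogen and the middle allene carbon on the way up: at 24% of the stretch of the path in which the bonds change the electronic energy at B3LYP-D3(BJ)/def2-SVP in the gas phase is 26.0 kcal/mol above the minimum at the reactant end of the path, with N2-C9 at 2.17 Å (bond order 0.14).

Where does the summit lie? The calculation finds that the transition state comes at 65% of the stretch of the path in which the bonds change. The climb comes out as a barrier of 33.5 kcal/mol in electronic energy above the minimum at the reactant end of the path at B3LYP-D3(BJ)/def2-SVP in the gas phase. On the same geometries the calculation gives a barrier of 34.8 kcal/mol in electronic energy above the minimum at the reactant end of the path at ωB97M-V/def2-TZVP//B3LYP-D3(BJ)/def2-SVP in the gas phase.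

Beyond the summit, keep your eye on the same contact and on the energy: at 75% of the stretch of the path in which the bonds change the electronic energy at B3LYP-D3(BJ)/def2-SVP in the gas phase is 33.0 kcal/mol above the minimum at the reactant end of the path, with N2-C9 at 1.75 Å (bond order 0.63).

That leaves the three verdicts. On the height of the climb: the blind forecast of 36.0 kcal/mol for the barrier in electronic energy above the minimum at the reactant end of the path at B3LYP-D3(BJ)/def2-SVP in the gas phase lies 2.5 kcal/mol over the calculated value. On the place of the summit: the blind forecast that the transition state would be late does not hold: judged by how far the bond changes have come, the transition state is central. On the shape of the path: the forecast that the path would run in one stage holds: the path has a single stage.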